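What the forecaster had before it was limited: the structures, the bonds that change, the level and the medium, with no number from any calculation. It therefore could not see any energy, distance or bond order of the path. The step as drawn is `[H]/[N:1]=[C:3](\C)O[CH2:9][CH:7]=[O:6]>>[O+:6]#[C-:7].C[C@:3]1([NH2:1])O[CH2:9]1`. Read from left to right, the open-chain reactant `[H]/[N:1]=[C:3](\C)O[CH2:9][CH:7]=[O:6]` gives carbon monoxide, `[C-:7]#[O+:6]`, and `C[C@@:3]1([NH2:1])[CH2:9]O1`. The second product holds a three-membered ring of two carbons and one oxygen, with an amino group and a methyl group on the same carbon. Two bonds form, N1-H7 and C3-C9, and two break, C7-H7 and C9-C7. In the same step the C3-N1 double bond drops to a single bond, and the C7-O6 double bond rises to a triple bond.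

The forecaster thought that a strong carbon-hydrogen bond on a carbonyl carbon would have to be given up, together with an ordinary carbon-carbon single bond. It reasoned that closing the new three-membered ring would add to the cost. The forecaster concluded that these features should push the barrier up. The forecaster pictured C9 swinging in on C3 at an angle far from ideal, and it expected C3-C9 to be still long at the transition state. The forecaster pictured H7 roughly between C7 and N1 at that point. The forecaster concluded that the transition state would be central, since every bond would be partly advanced and none complete.

The first question for the calculation is the height of the climb. Unless something else is named, an energy here is an electronic energy at M06-2X/def2-TZVP on geometries from B3LYP-D3(BJ)/def2-SVP in the gas phase, and a barrier is counted from the minimum at the reactant end of the path. Between the two ends of the path stands a reaction energy in electronic energy between the minima at the two ends of the path at M06-2X/def2-TZVP//B3LYP-D3(BJ)/def2-SVP in the gas phase that comes to 17.5 kcal/mol. For the saddle point itself, on the geometries optimised at B3LYP-D3(BJ)/def2-SVP, the saddle point's and those of the minima on both sides, the barrier in electronic energy above the minimum at the reactant end of the path in the gas phase comes to 72.2 kcal/mol at B3LYP-D3(BJ)/def2-SVP, 75.5 kcal/mol at ωB97M-V/def2-TZVP and 75.9 kcal/mol at M06-2X/def2-TZVP. The blind forecast of 62.0 kcal/mol for the barrier in electronic energy above the minimum at the reactant end of the path at M06-2X/def2-TZVP//B3LYP-D3(BJ)/def2-SVP in the gas phase lies 13.9 kcal/mol under the calculated value.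

Next come the distances, starting with the migrating hydrogen. The product end of the path has an N1-H7 distance of 1.02 Å at the product end of the path, and the saddle point has an N1-H7 distance of 1.07 Å at the transition state. The forecast of 1.40 Å for N1-H7 is 0.33 Å longer than the calculated value. On the side of the departing hydrogen, the path opens with a C7-H7 distance of 1.12 Å at the reactant end of the path and reaches a C7-H7 distance of 1.79 Å at the transition state. The ring closure is the other distance in question. The product end has a C3-C9 distance of 1.48 Å at the product end of the path, and the optimised saddle point has a C3-C9 distance of 2.03 Å at the transition state. The forecast of 2.10 Å for C3-C9 is 0.07 Å longer than the calculated value and counts as a hit. The bond joining C9 to C7 runs from a C9-C7 distance of 1.52 Å at the reactant end of the path to a C9-C7 distance of 2.09 Å at the transition state.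

What remains is the look of the transition state, and that calls for bond orders and charges. Charges are IAO charges and bond orders are Wiberg bond orders in the IAO basis, at B3LYP-D3(BJ)/def2-SVP. Of the two forming bonds, the bond order of N1-H7 at the transition state, 0.73, is larger than that of C3-C9, 0.30. Of the two breaking bonds, the bond order of C9-C7 at the transition state, 0.46, is larger than that of C7-H7, 0.17. The remaining two bonds of the step, at the imine carbon and in the carbonyl group, show a C3-N1 bond order of 1.38 at the transition state and a C7-O6 bond order of 2.21. On the migrating hydrogen the charge goes from 0.09 e on H7 at the reactant end of the path to 0.26 e on H7 at the transition state, and the carbonyl carbon has 0.27 e on C7 at the reactant end of the path and 0.06 e on C7 at the transition state. Expressed as progress, N1-H7 has covered 79% of the way to its product bond order, and C7-H7 has covered 81% of the way to its product bond order. For the carbon skeleton, C9-C7 has covered 53% of the way to its product bond order, and C3-C9 has covered 31% of the way to its product bond order. On average the four forming and breaking bonds stand at 61% of their change in bond order. Along the path the bonds change in one stage. The blind forecast that the transition state would be central does not hold: the saddle point is late.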